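A: Start with what the forecaster could see: the two structures, the bonds that change, the level and the medium. It saw no number of the calculation.

B: Put the step in front of me.

A: As drawn it is `C[C:1]([O:8][CH2:9][C:4](c1ccc(Br)cc1)=[CH2:2])=[S:3]>>C[C:1](=[O:8])[S:3][CH2:2][C:4](c1ccc(Br)cc1)=[CH2:9]`. As drawn, from left to right, this step is a concerted [3,3] rearrangement of an O-allylic thiono compound to the S-allylic thiolo compound.

B: Read the atoms off for me.

A: C1 carries the methyl group, a double bond to S3 and a single bond to O8. O8 is joined to C9, and C9 to C4. C4 bears the aryl ring with its bromine and a double bond to the methylene end C2. S3-C2 forms and O8-C9 breaks. C1-O8 gains double-bond character, S3-C1 drops to a single bond, C9-C4 rises to a double bond, and C4-C2 drops to a single bond.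

B: What did the forecaster make of that?

A: The forecaster reasoned that a carbon-oxygen double bond would be much stronger than a carbon-sulfur double bond. It expected a product markedly lower in energy than the reactant.

B: And the look of the transition state?

A: A strongly downhill step should have an early transition state that resembles the reactant. The breaking O8-C9 bond should be only moderately stretched, and S3-C2 should still be long. The forecaster pictured the soft, polarizable sulfur reaching C2 from a long distance.

B: And the height of the barrier?

A: The forecaster reasoned that breaking an oxygen-carbon bond in the cyclic array would cost energy. It expected delocalization in the chair and the driving force to help. The forecaster inferred its barrier from that balance.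

B: Now the calculation. What kind of path comes out?

A: The path has a single stage, and at the saddle point the reacting atoms form a ring of six atoms, a chair.

B: How high is the climb?

A: The level is ωB97M-V/def2-TZVP//B3LYP-D3(BJ)/def2-SVP in the gas phase and the energies are given in electronic energy, unless something else is named; a barrier is counted from the reactant at its lowest located minimum. The calculation gives a barrier in electronic energy above the reactant at its lowest located minimum at ωB97M-V/def2-TZVP//B3LYP-D3(BJ)/def2-SVP in the gas phase that comes to 32.6 kcal/mol. The blind forecast of 25.0 kcal/mol for the barrier in electronic energy above the reactant at its lowest located minimum at ωB97M-V/def2-TZVP//B3LYP-D3(BJ)/def2-SVP in the gas phase came out 7.6 kcal/mol too low.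

B: Take the forming bond next.

A: The optimised structure has an S3-C2 distance of 2.58 Å at the transition state, set against an S3-C2 distance of 1.84 Å at the product end of the path. The blind forecast of 2.55 Å for S3-C2 at the transition state came out 0.03 Å too short, which counts as a hit.

B: And the breaking bond?

A: Here the calculation has an O8-C9 distance of 1.89 Å, set against an O8-C9 distance of 1.44 Å at the reactant end of the path. The blind forecast of 2.05 Å for O8-C9 at the transition state came out 0.16 Å too long.

B: What do the bonds look like beyond their lengths?

A: By bond order is meant the Wiberg bond order in the IAO basis, by charge the IAO charge, at B3LYP-D3(BJ)/def2-SVP. Around C1 the saddle point has C1-O8 with a bond order of 1.41 at the transition state and S3-C1 with a bond order of 1.44. Along the carbon chain it has C9-C4 with a bond order of 1.31 and C4-C2 with a bond order of 1.52.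

B: And the charges on the two heteroatoms?

A: For oxygen the calculation sets O8 with a charge of -0.30 e at the reactant end of the path beside O8 with a charge of -0.40 e at the transition state. For sulfur it sets S3 with a charge of -0.18 e at the reactant end of the path beside S3 with a charge of -0.15 e at the transition state.

B: How far have the two bonds in question come?

A: Their bond orders are S3-C2 with a bond order of 0.30 and O8-C9 with a bond order of 0.44. S3-C2 stands at 30% of its change in bond order, and O8-C9 stands at 51% of its change in bond order. On average the two forming and breaking bonds stand at 40% of their change in bond order. O8-C9 is further along than S3-C2 at the transition state. The blind forecast that the transition state would be early does not hold: the saddle point is central.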